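Look at what sits around the reacting atoms, as drawn: `Clc1cc(CNc2n(C)nc(C)c2C#N)cc([c:7]1[O-:2])NC(=O)CC.c1c(ccc(F)c1)[CH2:3][Br:4]>>N(c1c(C#N)c(nn1C)C)Cc1cc(Cl)[c:7]([O:2][CH2:3]c2ccc(F)cc2)c(NC(=O)CC)c1.[Br-:4]`. In the substrate, O2 bears the negative charge and is bonded to the ring carbon C7. The two ring carbons beside C7 carry a chlorine and an amide nitrogen. In the fluorobenzyl bromide, C3 is a methylene carbon between Br4 and a ring with fluorine para to it.

Which bonds have to change? Two of them: O2-C3 forms and C3-Br4 breaks.

In kind, the step is a displacement of halide from an alkyl halide by an aryloxide.

What would you expect from these groups alone? The forecaster reasoned that the oxygen would be no especially strong nucleophile. It thought the ring would spread the charge and that the chlorine would draw electron density away. The forecaster argued that the amide hydrogen could hold the charge on O2, which should raise the barrier somewhat. It judged that bromide would be an excellent leaving group and that the ring on C3 should help at the saddle point. The forecaster assumed that the step would release energy, so the transition state should be somewhat early for bromide loss. It expected a stretched carbon-bromine bond and a carbon-oxygen bond that should stay long.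

Now you can look at the calculated structures. How long are the reacting bonds? The optimised structures give C3-Br4 at 1.98 Å in the path's first minimum, and beside it O2-C3 at 2.01 Å and C3-Br4 at 2.51 Å at the saddle point. For comparison, the computation returns an O2-C3 length of 1.45 Å at the product end. Taking the forming bond, the blind guess of 2.03 Å for O2-C3 at the saddle proved 0.02 Å too long. The forecast of 2.33 Å for C3-Br4 came out 0.18 Å too short.

What about the three atoms around C3? The geometry has O2-C3-Br4 at 167° at the saddle point.

How far have the bonds changed? GFN2-xTB provided the Wiberg bond orders and the charges. The calculation assigns a bond order of 0.32 for O2-C3 at the saddle and a bond order of 0.45 for C3-Br4. Next to O2, the ring bond comes in with a bond order of 1.28 for C7-O2.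

Which partner gives up electrons? The substrate has given up charge at the saddle point, and the fluorobenzyl bromide has taken up charge at the transition state.

So how high is the climb? Behind both energies and geometries stands OrbMol v2, which is a neural network potential. The zero is the complex of the two partners, in gas-phase free energy (Grimme's treatment of low modes, 1 atm and 298 K), unless said otherwise. For this step the calculation arrives at a 15.6 kcal/mol barrier. The blind guess of 12.0 kcal/mol for the barrier proved 3.6 kcal/mol too low. The path was traced from one starting conformer. The potential stands in for ωB97M-V/def2-TZVPD.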